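Which bonds have to be made here, and which broken? You can read that off the reaction as drawn: `CC/[C:1]([CH:4]=[CH2:3])=[CH:6]/[CH:9]=[C:2]=O>>CC[C:1]1=[CH:4][CH2:3][C:2](=O)[CH:9]=[CH:6]1`. As drawn, from left to right, this step is a six-electron ring closure of a dienylketene to a cyclohexa-2,4-dienone.

What do you have on the left? One open chain of six carbons, with a ketene at one end. Read it from the other end: C3 is a terminal methylene, doubly bonded to C4; C4 carries one hydrogen and is singly bonded to C1; C1 bears the ethyl group and is doubly bonded to C6; C6 carries one hydrogen and is singly bonded to C9; C9 carries one hydrogen and is doubly bonded to C2; and C2, the ketene carbon, has no hydrogen and carries the oxygen through a second double bond. Across the C6-C1 double bond, C4 stands on the same side as C9, and the ethyl group on the other side.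

Which bond is made? One: C2-C3 forms, joining the two ends of the chain, so a six-membered ring closes. And which bonds are broken outright? None, since every atom of the chain keeps its neighbours. The double bonds change places instead: C4-C3, C6-C1 and C2-C9 each drop to a single bond, while C1-C4 and C9-C6 each rise to a double bond. Do any hydrogens move? No. In the product, `CC[C:1]1=[CH:4][CH2:3][C:2](=O)[CH:9]=[CH:6]1`, the new ring holds those two double bonds, C3 is a ring methylene between C4 and C2, and C2 is a ring ketone carbon that still bears its oxygen.

The geometries come from B3LYP-D3(BJ)/def2-SVP; the barriers, electronic energies in the gas phase, count from the reactant at its lowest located minimum. The barrier of this step: 10.6 kcal/mol at B3LYP-D3(BJ)/def2-SVP; 13.5 kcal/mol at ωB97M-V/def2-TZVP; the move, +2.9 kcal/mol. Eight of ten of the 66 steps of its class computed alike show a move between +2.2 kcal/mol and +3.2 kcal/mol, with a median of +2.7 kcal/mol: this step lies inside that span. In eight of ten or more of these steps the class's median, added to the barrier at B3LYP-D3(BJ)/def2-SVP, gave the barrier at ωB97M-V/def2-TZVP to within 0.5 kcal/mol: on a next step of the class computed alike allow for that much. For this step too the sum came within the allowance: 13.3 kcal/mol, 0.2 kcal/mol from its barrier at ωB97M-V/def2-TZVP; with nothing added the two barriers lie 2.9 kcal/mol apart; this step is itself among the 66 steps counted.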